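We start with what the drawing puts around the reacting atoms: `COC(=O)[C:8]1=[CH:4][C@@H:5]2C[C@H](NC(C)=O)[C@H:6]1[O:7][C:2]2=O>>COC(=O)[C:8]1=[CH:6][C@@H](NC(C)=O)C[CH:5]=[CH:4]1.O=[C:2]=[O:7]`. C8 carries the ester group and is double-bonded to C4. C6 stands next to C8 and carries the ring oxygen O7, while C5 stands next to C4 and carries the carbonyl carbon C2. The acetamido group sits on a ring carbon joined to C6, and a methylene group links that carbon to C5. So O7 and C2 bridge the carbocycle.

The step drawn here, read from left to right, is a retro-Diels-Alder loss of carbon dioxide from the bicyclic adduct of a 2-pyrone and an alkene.

Two bonds break, C5-C2 and C6-O7, and carbon dioxide leaves. O7-C2 rises to a double bond. In the ring, C5-C4 and C8-C6 each rise to a double bond, and C4-C8 drops to a single bond.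

How hard should that be? From the structures one would expect one cyclic shift of six electrons with no intermediate. The forecaster reasoned that the bicyclic framework would keep the two breaking bonds aligned with the pi system. The forecaster reasoned that the ester group and the acetamido group would do little to the barrier. The forecaster expected a barrier of the kind that gentle heating clears. The forecaster reasoned that carbon dioxide, the opened cage and a diene conjugated with the ester would outweigh the two lost sigma bonds. The forecaster expected a clear but moderate exothermicity.

Now we need an energy. Unless something else is named, an energy here is an electronic energy at ωB97M-V/def2-TZVP on geometries from B3LYP-D3(BJ)/def2-SVP in the gas phase, and a barrier is counted from the reactant at its lowest located minimum. For the climb to the saddle point, the calculation gives a barrier in electronic energy above the reactant at its lowest located minimum at ωB97M-V/def2-TZVP//B3LYP-D3(BJ)/def2-SVP in the gas phase that comes to 40.6 kcal/mol. The blind forecast of 32.0 kcal/mol for the barrier in electronic energy above the reactant at its lowest located minimum at ωB97M-V/def2-TZVP//B3LYP-D3(BJ)/def2-SVP in the gas phase came out 8.6 kcal/mol too low.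

What happens to that same saddle point when we change the method? The barrier in electronic energy above the reactant at its lowest located minimum in the gas phase, always with the saddle point and the minima on both sides as optimised at B3LYP-D3(BJ)/def2-SVP, comes to 33.5 kcal/mol at B3LYP-D3(BJ)/def2-SVP, 33.1 kcal/mol at B3LYP-D3(BJ)/6-31G(d), 43.0 kcal/mol at M06-2X/6-31G(d), 41.3 kcal/mol at M06-2X/def2-TZVP and 40.6 kcal/mol at ωB97M-V/def2-TZVP. We take the shifts one at a time. In electronic energy in the gas phase, the change from B3LYP-D3(BJ)/def2-SVP to B3LYP-D3(BJ)/6-31G(d)//B3LYP-D3(BJ)/def2-SVP moves the barrier, counted from the reactant at its lowest located minimum, by 0.4 kcal/mol, which counts as about the same. Next, in electronic energy in the gas phase, the change from B3LYP-D3(BJ)/def2-SVP to M06-2X/6-31G(d)//B3LYP-D3(BJ)/def2-SVP raises the barrier, counted from the reactant at its lowest located minimum, by 9.5 kcal/mol. And in electronic energy in the gas phase, the change from B3LYP-D3(BJ)/def2-SVP to M06-2X/def2-TZVP//B3LYP-D3(BJ)/def2-SVP raises the barrier, counted from the reactant at its lowest located minimum, by 7.8 kcal/mol.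

Where does the step lead? The path ends with a -5.3 kcal/mol reaction energy in electronic energy between the minima at the two ends of the path at ωB97M-V/def2-TZVP//B3LYP-D3(BJ)/def2-SVP in the gas phase. The geometry's own method gives a -8.0 kcal/mol reaction energy in electronic energy between the minima at the two ends of the path at B3LYP-D3(BJ)/def2-SVP in the gas phase. The step also shows a -0.6 kcal/mol reaction energy in electronic energy between the separate, relaxed molecules of the two sides at ωB97M-V/def2-TZVP//B3LYP-D3(BJ)/def2-SVP in the gas phase. The blind forecast of -16.0 kcal/mol for the reaction energy in electronic energy between the separate, relaxed molecules of the two sides at ωB97M-V/def2-TZVP//B3LYP-D3(BJ)/def2-SVP in the gas phase came out 15.4 kcal/mol too low.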